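Read as drawn, a cyano group sits on one end of the three-atom reacting unit of the first molecule, a methyl group sits on its central nitrogen, and a dimethylamino group sits on one carbon of the double bond of the second molecule: `C/[N+:8]([CH2-:6])=[CH:2]\C#N.CN(C)[CH:7]=[CH2:3]>>CN(C)[C@H:7]1[CH2:6][N:8](C)[C@H:2](C#N)[CH2:3]1`. As drawn, from left to right, this step is a 1,3-dipolar cycloaddition of an azomethine ylide to an alkene.

The ylide, `C/[N+:8]([CH2-:6])=[CH:2]\C#N`, offers three reacting atoms in a chain: C6, N8 and C2. C6 is a methylene end with two hydrogens and a formal negative charge. N8, in the middle, carries the formal positive charge and a methyl group, and it is joined to C6 by a single bond and to C2 by a double bond. C2, the other end of the chain, bears one hydrogen and the cyano group. The alkene, `CN(C)[CH:7]=[CH2:3]`, offers two reacting atoms. C3 is a terminal methylene carbon with two hydrogens, and C7 bears one hydrogen and the nitrogen of the dimethylamino group.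

The labels pair the ends of the two molecules: C2-C3 forms, and C6-C7 forms. C3-C7 drops to a single bond. What is new in the product, `CN(C)[C@H:7]1[CH2:6][N:8](C)[C@H:2](C#N)[CH2:3]1`, is a five-membered ring closed by those two carbon-carbon bonds, and it carries no formal charge. N8 is now a ring amine nitrogen with three single bonds, one of them to its methyl group, while C2 and C7 are stereocentres as drawn, bearing the cyano group and the dimethylamino group on the ring.

Both barriers are electronic energies in the gas phase, counted from the separated molecules, on geometries from B3LYP-D3(BJ)/def2-SVP. The barrier of this step: 4.9 kcal/mol at B3LYP-D3(BJ)/def2-SVP; 8.2 kcal/mol at B3LYP-D3(BJ)/def2-TZVP; the move, +3.3 kcal/mol. Its class, 61 steps computed alike, has a median of +3.4 kcal/mol for that change, with eight of ten from +2.9 kcal/mol to +4.0 kcal/mol: this step lies inside that span. Add the class's median to a barrier at B3LYP-D3(BJ)/def2-SVP: in eight of ten or more of these steps the sum lay within 0.6 kcal/mol of the barrier at B3LYP-D3(BJ)/def2-TZVP; on a next step of the class allow for as much. On this step itself 4.9 kcal/mol with the median added gives 8.3 kcal/mol, 0.1 kcal/mol from the 8.2 kcal/mol at B3LYP-D3(BJ)/def2-TZVP: within that allowance.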